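`[CuH:1]<-1(<-[CH:3](=[CH2:4]1)Cc1cc(c(OCc2n(C)c3c(cccc3)n2)cc1)OC)<-[C]1N(C(C)=C(C)N1C)C`

Here is the step we talked about. Our organic partner is an allyl arene, and it sits on copper through its end alkene, with C3 and C4 both held side-on by Cu1: `[CuH:1]<-1(<-[CH:3](=[CH2:4]1)Cc1cc(c(OCc2n(C)c3c(cccc3)n2)cc1)OC)<-[C]1N(C(C)=C(C)N1C)C>>[Cu:1]([CH2:4][CH2:3]Cc1ccc(c(OC)c1)OCc1nc2ccccc2n1C)<-[C]1N(C(C)=C(C)N1C)C`. Look first at what hangs off that alkene. C4 is the bare end carbon, carrying only its own hydrogens. C3 carries one hydrogen and a methylene group leading to the arene. That arene holds a methoxy group and an ether arm, and the arm ends in a fused aromatic ring system with two nitrogens, one of them methylated. All of that decoration stays off the metal in both forms.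

Turn now to the metal, which carries the hydride H1 along with the alkene. In the starting complex Cu1 carries a tetramethyl imidazolylidene carbene. That ring stays on Cu1 from start to end, untouched in the drawing. What happens here is an insertion of an alkene into a copper-hydrogen bond that leaves copper on the end carbon. The labels tell us which atoms take part. As drawn, C3-H1 forms, and Cu1-H1 and Cu1-C3 break. Meanwhile C4 keeps its tie to Cu1, and C3-C4 stays in place. Both energies and geometries were obtained with OrbMol v2 (a neural network potential); the potential was trained to reproduce ωB97M-V/def2-TZVPD, and geometries and energies carry a correction from a small network, which learned at that level from related steps but from none that leave copper on the end carbon.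

The drawing leaves a few questions open, and I put them here before we go on. Who decided which alkene carbon gets the hydrogen? The direction of addition was fixed by the drawing and not chosen by the calculation, and the direction that puts Cu1 on C3 is not told here. Does the hydride reach for the alkene ahead of anything else on this molecule? Whether the hydride would take another group of the molecule first was not examined. And what spin state did we assign to the complex? All three points were treated as singlets.

Now the shape, beginning with what the metal holds. Before the step Cu1-H1 is 1.58 Å, at the transition state 1.63 Å. Cu1-C3 runs from 2.05 Å before the step to 2.06 Å at the saddle. Next comes the alkene itself, where the hydrogen arrives. Before the step C3-C4 is 1.38 Å, at the saddle point 1.44 Å. C3-H1 is 1.61 Å in the transition structure. And after the step, with the alkyl chain on copper? No bond lengths are quoted for the end, as too few were checked.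

Last, the energies. Barriers count from the starting form, as gas-phase electronic energy. The step passes through a saddle point 14.6 kcal/mol above the start. One starting conformer lies behind the barrier. The end lies 18.5 kcal/mol below the start. That leaves 33.1 kcal/mol for the reverse step. One note to carry away from this step: zero-point energy is missing from the electronic energies, and a hydrogen moves in this step.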